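Student: How much does the barrier of this hydrogen shift in `CCn1[cH:3][cH:9]nc1` move when the level of theory is changed?

Tutor: Start with the bonds. C9-H9 breaks and C3-H9 forms. That is the whole list of bonds made and broken as drawn, and you can read it off the labelled reaction, `CCn1cn[cH:9][cH:3]1>>CCN1C=[N+]=[C-:9][CH2:3]1`. In the reactant, C9 and C3 are neighbours in the five-membered ring, and each carries one hydrogen. H9 leaves C9 and moves to the adjacent carbon. In the product `CCN1C=[N+]=[C-:9][CH2:3]1`, C3 holds two hydrogens, C9 holds none and is drawn with a negative formal charge, and the nitrogen next to C9 is drawn with a positive one. At the saddle point the reacting atoms H9, C9 and C3 form a ring of three atoms.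

Now to your question. The saddle point and the minima on both sides of it were optimised at B3LYP-D3(BJ)/def2-SVP, and every other level is a single point on those geometries. What is open is this: how high is the climb at the geometry's own level, what do the other two levels make of it, and which way does each of them move the number?

One convention is needed before any energy: energies are given in electronic energy at B3LYP-D3(BJ)/def2-SVP in the gas phase, unless something else is named, and a barrier is counted from the minimum at the reactant end of the path.

For the barriers, the calculation gives the following: on the geometries optimised at B3LYP-D3(BJ)/def2-SVP, the saddle point's and those of the minima on both sides, the barrier in electronic energy above the minimum at the reactant end of the path in the gas phase comes to 82.6 kcal/mol at B3LYP/def2-SVP, 78.4 kcal/mol at ωB97M-V/def2-TZVP and 82.6 kcal/mol at B3LYP-D3(BJ)/def2-SVP.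

The reaction energies belong in a paragraph of their own. With the dispersion term left off, the calculation gives a reaction energy of 71.9 kcal/mol in electronic energy between the minima at the two ends of the path at B3LYP/def2-SVP//B3LYP-D3(BJ)/def2-SVP in the gas phase. The other functional gives a reaction energy of 67.5 kcal/mol in electronic energy between the minima at the two ends of the path at ωB97M-V/def2-TZVP//B3LYP-D3(BJ)/def2-SVP in the gas phase. At the geometry's own level the calculation gives a reaction energy of 71.7 kcal/mol in electronic energy between the minima at the two ends of the path at B3LYP-D3(BJ)/def2-SVP in the gas phase.

Then come the shifts against the geometry's own level, in the same order of levels. For the same functional, going from B3LYP-D3(BJ)/def2-SVP to B3LYP/def2-SVP//B3LYP-D3(BJ)/def2-SVP, in electronic energy in the gas phase, moves the barrier, counted from the minimum at the reactant end of the path, by 0.0 kcal/mol, which counts as about the same. For the other functional, going from B3LYP-D3(BJ)/def2-SVP to ωB97M-V/def2-TZVP//B3LYP-D3(BJ)/def2-SVP, in electronic energy in the gas phase, lowers the barrier, counted from the minimum at the reactant end of the path, by 4.2 kcal/mol.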